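Notes to self on the ring closure of `C/[C:9](=[CH:5]\N)C[CH:4]=[C:8]=O`. The bonds change inside a ring of four reacting atoms at the saddle point: C9, C4, C8 and C5. With labels the step reads `C/[C:9](C[CH:4]=[C:8]=O)=[CH:5]\N>>C[C@@:9]12C[C@@H:4]1[C:8](=O)[C@H:5]2N`.

Reading the reactant as drawn: C9 carries the methyl group and is doubly bonded to C5, and C5 holds the amino group. A methylene group links C9 to C4. C4 is doubly bonded to C8, and C8 is in turn doubly bonded to oxygen. Two double bonds in one chain, then, tied by a single methylene.

What has to happen to reach `C[C@@:9]12C[C@@H:4]1[C:8](=O)[C@H:5]2N`: C9-C4 forms and C5-C8 forms. C9-C5 drops to a single bond. C4-C8 drops to a single bond. The carbon-oxygen double bond on C8 stays in the drawing. In the product, C9, the methylene carbon and C4 make a three-membered ring, and C9, C4, C8 and C5 make a four-membered ring; the two rings share the new C9-C4 bond.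

Questions I want answered for later. How high is the barrier for closing both bonds in the same step? Where does the bicyclic product lie against the open chain? And how much does each number move when the level changes while the geometries stay put?

Convention before any energy: the level is B3LYP-D3(BJ)/def2-SVP in the gas phase and the energies are given in electronic energy, unless something else is named; a barrier is counted from the minimum at the reactant end of the path.

For the climb, the calculation gives a 26.4 kcal/mol barrier in electronic energy above the minimum at the reactant end of the path at B3LYP-D3(BJ)/def2-SVP in the gas phase. For the two ends of the path it gives a reaction energy of 8.3 kcal/mol in electronic energy between the minima at the two ends of the path at B3LYP-D3(BJ)/def2-SVP in the gas phase.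

Now the single points, one level after another. The next level gives a 29.1 kcal/mol barrier in electronic energy above the minimum at the reactant end of the path at M06-2X/def2-TZVP//B3LYP-D3(BJ)/def2-SVP in the gas phase. Against the geometry's own level, going from B3LYP-D3(BJ)/def2-SVP to M06-2X/def2-TZVP//B3LYP-D3(BJ)/def2-SVP, in electronic energy in the gas phase, raises the barrier, counted from the minimum at the reactant end of the path, by 2.7 kcal/mol. The calculation also gives a reaction energy of 5.0 kcal/mol in electronic energy between the minima at the two ends of the path at M06-2X/def2-TZVP//B3LYP-D3(BJ)/def2-SVP in the gas phase.

The third level gives a 27.4 kcal/mol barrier in electronic energy above the minimum at the reactant end of the path at ωB97M-V/def2-TZVP//B3LYP-D3(BJ)/def2-SVP in the gas phase. Here going from B3LYP-D3(BJ)/def2-SVP to ωB97M-V/def2-TZVP//B3LYP-D3(BJ)/def2-SVP, in electronic energy in the gas phase, moves the barrier, counted from the minimum at the reactant end of the path, by 1.0 kcal/mol, which counts as about the same. For the ends of the path the calculation gives a reaction energy of 4.4 kcal/mol in electronic energy between the minima at the two ends of the path at ωB97M-V/def2-TZVP//B3LYP-D3(BJ)/def2-SVP in the gas phase.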